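A forecaster facing this step had the drawn structures, the bonds that change, the level and the medium in view, and no number of the calculation. The step as drawn is `O=C1CC[N+:8](=[CH2:9])[N-:1]1.CC[C:5]#[CH:6]>>CC[C:5]1=[CH:6][N:1]2C(=O)CC[N:8]2[CH2:9]1`. The step drawn here, read from left to right, is a 1,3-dipolar cycloaddition of an azomethine imine to an alkyne. Partner A is `[CH2:9]=[N+:8]1CCC(=O)[N-:1]1`, which bears N1, N8 and C9, and partner B is `[CH:6]#[C:5]CC`, which bears C5 and C6.

Partner A carries a five-membered ring with a carbonyl group in it. N1 stands next to the carbonyl carbon and bears the formal negative charge. N8 is joined directly to N1, bears the formal positive charge and is double-bonded to the methylene carbon C9. In partner B, C5 carries the ethyl group, and C6 is the terminal carbon of the triple bond. Two bonds form: C9-C5 and N1-C6. C9-N8 drops to a single bond, and C5-C6 drops to a double bond. The new ring contains N1, N8, C9, C5 and C6. The product holds two five-membered rings that share a nitrogen-nitrogen bond, and the carbonyl group stays untouched as drawn.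

The forecaster reasoned that an alkyne with only an ethyl group was unactivated. It thought that no conjugating group was there to lower a frontier orbital. It inferred its figure for the barrier above the complex of the two partners from that. The forecaster expected a strongly exothermic reaction, since two pi bonds would be traded for two sigma bonds. The forecaster concluded that the transition state should be early, with both forming bonds still long. The forecaster judged C9 to be a hard, localized electrophile, whereas it thought that the charge on N1 was spread onto the carbonyl oxygen. C9-C5 should therefore be the shorter of the two forming bonds, and N1-C6 should be the longer one.

The calculation begins with the shape of the path. The path has a single stage, and its saddle point has a single imaginary frequency of 393i cm-1. How far apart are the reacting atoms at that point? The optimised structure has C9-C5 measuring 2.20 Å at the transition state; the forecast of 2.22 Å for C9-C5 came out 0.02 Å too long, which counts as a hit. At the nitrogen end the same structure has N1-C6 measuring 2.25 Å. The forecast of 2.40 Å for N1-C6 came out 0.15 Å too long, which counts as a hit. The finished ring has C9-C5 measuring 1.52 Å at the product end of the path and N1-C6 measuring 1.39 Å. Turning to the motion across the saddle point, of the stretching of the two forming bonds in the imaginary mode, C9-C5 makes up 69%.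

How far have the bonds come at the saddle point? By bond order is meant the Wiberg bond order in the IAO basis, by charge the IAO charge, at B3LYP-D3(BJ)/def2-SVP. The bond order of C9-C5 at the transition state, 0.33, is larger than that of N1-C6, 0.27. Set against the product, C9-C5 has covered 33% of the way to its product bond order at the transition state, and N1-C6 has covered 25% of the way to its product bond order. On average the two forming bonds stand at 29% of their change in bond order. The old multiple bonds stand at a bond order of 1.40 for C9-N8 and a bond order of 2.50 for C5-C6. As to the look of the transition state, the blind forecast that the transition state would be early holds: the saddle point is early. Across the two molecules the calculation has a net charge of 0.01 e on partner A at the transition state and a net charge of -0.01 e on partner B at the transition state.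

Energies come next. Here the level is ωB97M-V/def2-TZVP//B3LYP-D3(BJ)/def2-SVP in the gas phase, energies are told in electronic energy and a barrier is measured from the complex of the two partners, save where something else is named. The whole step comes with a -53.0 kcal/mol reaction energy at ωB97M-V/def2-TZVP//B3LYP-D3(BJ)/def2-SVP in the gas phase, in electronic energy, between the minima at the two ends of the path. Which frontier orbitals face each other across the reacting atoms? The orbital ladder holds the HOMO of partner A at -6.2 eV at B3LYP-D3(BJ)/def2-SVP and the LUMO of partner A at -1.7 eV at B3LYP-D3(BJ)/def2-SVP. Beside them stand the HOMO of partner B at -7.3 eV at B3LYP-D3(BJ)/def2-SVP and the LUMO of partner B at 1.0 eV at B3LYP-D3(BJ)/def2-SVP. Which pairing of orbitals lies closer in energy? The gap from the HOMO of partner B to the LUMO of partner A at B3LYP-D3(BJ)/def2-SVP, 5.6 eV, is smaller than the gap from the HOMO of partner A to the LUMO of partner B at B3LYP-D3(BJ)/def2-SVP, 7.3 eV.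

What does each partner pay to reach its geometry at the saddle point? The electronic distortion energy of partner B at B3LYP-D3(BJ)/def2-SVP in the gas phase, 9.5 kcal/mol, is smaller than that of partner A, 12.1 kcal/mol. Set against these costs is an electronic interaction energy of -14.3 kcal/mol between the two distorted partners at the transition state at B3LYP-D3(BJ)/def2-SVP in the gas phase. The 12.1 kcal/mol of electronic energy to distort partner A, the 9.5 kcal/mol of electronic energy to distort partner B and the electronic interaction energy of -14.3 kcal/mol between them add up to the barrier of 7.3 kcal/mol in electronic energy above the separated molecules at B3LYP-D3(BJ)/def2-SVP in the gas phase. The last question is the height of the climb from the starting point that the forecast used. The calculation arrives at a barrier of 16.5 kcal/mol at ωB97M-V/def2-TZVP//B3LYP-D3(BJ)/def2-SVP in the gas phase, in electronic energy, above the complex of the two partners: the blind forecast of 21.0 kcal/mol for the barrier in electronic energy above the complex of the two partners at ωB97M-V/def2-TZVP//B3LYP-D3(BJ)/def2-SVP in the gas phase came out 4.5 kcal/mol too high.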